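`C[Se@:2](=[O:6])[C@:5](C)(c1ccccc1)[CH3:7]`

Notes for later. Start with what is drawn. Se2 carries a methyl group, the oxygen O6 on a double bond, and the carbon C5. C5 bears a phenyl ring, a methyl group and the methyl carbon C7, and H7 is the named hydrogen on C7.

Written out with labels, the step is `C[Se@:2](=[O:6])[C@:5](C)(c1ccccc1)[CH3:7]>>C[Se:2][OH:6].C[C:5](c1ccccc1)=[CH2:7]`.

H7-O6 forms, H7-C7 breaks and C5-Se2 breaks, Se2-O6 drops to a single bond, and C7-C5 rises to a double bond. The phenyl ring stays on C5, and the right side holds two separate molecules.

The step drawn here, read from left to right, is a selenoxide syn elimination.

The forecaster reasoned that the carbon-selenium bond at C5 was weak and cheap to stretch. It expected the growing double bond to gain from conjugation with the phenyl ring. The forecaster judged the oxygen on selenium strongly basic. The forecaster concluded that the step would be easy. For the energy of the whole reaction, the forecaster reasoned that a strong oxygen-hydrogen bond and a conjugated carbon-carbon pi bond would more than pay for the two bonds lost. It expected the electronic energy to go downhill.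

Before any energy, the convention has to be fixed. Barriers are counted from the reactant at its lowest located minimum; unless something else is named they are given in electronic energy, in the gas phase, at ωB97M-V/def2-TZVP//B3LYP-D3(BJ)/def2-SVP.

The calculation finds a barrier in electronic energy above the reactant at its lowest located minimum at ωB97M-V/def2-TZVP//B3LYP-D3(BJ)/def2-SVP in the gas phase that comes to 25.0 kcal/mol. On the climb itself, the blind forecast of 15.0 kcal/mol for the barrier in electronic energy above the reactant at its lowest located minimum at ωB97M-V/def2-TZVP//B3LYP-D3(BJ)/def2-SVP in the gas phase lies 10.0 kcal/mol under the calculated value.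

Now walk through the kinds of energy, starting from that bare electronic value. Next comes a barrier in electronic energy with zero-point energy above the reactant at its lowest located minimum at ωB97M-V/def2-TZVP//B3LYP-D3(BJ)/def2-SVP in the gas phase that comes to 22.0 kcal/mol. Then there is a barrier in enthalpy above the reactant at its lowest located minimum at ωB97M-V/def2-TZVP//B3LYP-D3(BJ)/def2-SVP in the gas phase that comes to 21.7 kcal/mol.

The free energy of activation is the gap in Gibbs free energy between the saddle point and the reactant, with enthalpy and entropy both counted.

The harmonic treatment gives a barrier in free energy (harmonic, 1 atm) above the reactant at its lowest located minimum at ωB97M-V/def2-TZVP//B3LYP-D3(BJ)/def2-SVP in the gas phase that comes to 21.8 kcal/mol. Treating the low modes differently gives a barrier in free energy (low modes after Grimme, 1 atm) above the reactant at its lowest located minimum at ωB97M-V/def2-TZVP//B3LYP-D3(BJ)/def2-SVP in the gas phase that comes to 22.0 kcal/mol. The other standard state comes next, with a barrier in free energy (harmonic, 1 M) above the reactant at its lowest located minimum at ωB97M-V/def2-TZVP//B3LYP-D3(BJ)/def2-SVP in the gas phase that comes to 21.8 kcal/mol. Its partner with the low modes treated after Grimme is a barrier in free energy (low modes after Grimme, 1 M) above the reactant at its lowest located minimum at ωB97M-V/def2-TZVP//B3LYP-D3(BJ)/def2-SVP in the gas phase that comes to 22.0 kcal/mol.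

The same walk can be written as shifts on the level used for the geometry. For the zero-point term, going from electronic energy to electronic energy with zero-point energy at B3LYP-D3(BJ)/def2-SVP in the gas phase lowers the barrier, counted from the reactant at its lowest located minimum, by 3.0 kcal/mol. For the free energy, going from electronic energy to free energy (harmonic, 1 atm) at B3LYP-D3(BJ)/def2-SVP in the gas phase lowers the barrier, counted from the reactant at its lowest located minimum, by 3.2 kcal/mol.

Next, keep the structures and swap the method. With the saddle point and the minima on both sides kept as optimised at B3LYP-D3(BJ)/def2-SVP, the barrier in electronic energy above the reactant at its lowest located minimum in the gas phase comes to 15.1 kcal/mol at B3LYP-D3(BJ)/def2-SVP, 16.3 kcal/mol at B3LYP/6-31G(d), 17.7 kcal/mol at PBE0-D3(BJ)/def2-SVP, 24.8 kcal/mol at ωB97X-D/def2-TZVP and 25.0 kcal/mol at ωB97M-V/def2-TZVP.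

Taken one at a time, the shifts read like this in my notes. First, going from B3LYP-D3(BJ)/def2-SVP to B3LYP/6-31G(d)//B3LYP-D3(BJ)/def2-SVP, in electronic energy in the gas phase, raises the barrier, counted from the reactant at its lowest located minimum, by 1.2 kcal/mol. Second, going from B3LYP-D3(BJ)/def2-SVP to PBE0-D3(BJ)/def2-SVP//B3LYP-D3(BJ)/def2-SVP, in electronic energy in the gas phase, raises the barrier, counted from the reactant at its lowest located minimum, by 2.6 kcal/mol. Third, going from B3LYP-D3(BJ)/def2-SVP to ωB97X-D/def2-TZVP//B3LYP-D3(BJ)/def2-SVP, in electronic energy in the gas phase, raises the barrier, counted from the reactant at its lowest located minimum, by 9.7 kcal/mol.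

Last question: where does the step lead?

The path ends with a reaction energy of -5.5 kcal/mol in electronic energy between the minima at the two ends of the path at ωB97M-V/def2-TZVP//B3LYP-D3(BJ)/def2-SVP in the gas phase.

The same ends show a reaction energy of -8.1 kcal/mol in electronic energy between the minima at the two ends of the path at B3LYP-D3(BJ)/def2-SVP in the gas phase.

The products show a reaction energy of 2.6 kcal/mol in electronic energy between the separate, relaxed molecules of the two sides at ωB97M-V/def2-TZVP//B3LYP-D3(BJ)/def2-SVP in the gas phase.

The blind forecast of -5.0 kcal/mol for the reaction energy in electronic energy between the separate, relaxed molecules of the two sides at ωB97M-V/def2-TZVP//B3LYP-D3(BJ)/def2-SVP in the gas phase lies 7.6 kcal/mol under the calculated value.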